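`C[C:3](=[CH2:2])[CH2:7][S@:1](C)=[N:6]C(=O)c1ccc(F)cc1`

You have two bonds to settle here, C2-N6 and C7-S1, and you read them from the reaction as drawn: `C[C:3](=[CH2:2])[CH2:7][S@:1](C)=[N:6]C(=O)c1ccc(F)cc1>>C[C:3]([CH2:2][N:6](C(=O)c1ccc(F)cc1)[S:1]C)=[CH2:7]`. As drawn, from left to right, this step is a [2,3] rearrangement of an allyl sulfilimine to an N-allyl sulfenamide.

What stands on the left? You see an allyl unit, with C2 as its methylene end, C3 in the middle and C7 as the carbon tied to sulfur. S1 is drawn as a stereocentre and has a double bond to N6. A methyl group also stands on S1. N6 carries a para-fluorobenzoyl group, attached through its carbonyl carbon, and C3 carries a methyl group of its own.

What stands on the right? You again have one neutral molecule, built from the same atoms. N6 is now a nitrogen with three single bonds: to S1, to the carbonyl carbon and to C2. The sulfur has lost its stereo mark and is left with two single bonds.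

Which bonds are new, and which are gone? C2-N6 forms, tying the old methylene end of the allyl unit to nitrogen. C7-S1 breaks, and C7 becomes the new methylene end. Inside the three-carbon unit, the double bond changes place: C2-C3 drops to a single bond and C3-C7 rises to a double bond. The link between sulfur and nitrogen, drawn double on the left, is drawn single on the right.

The two reaction energies told here are taken between the reactant and the product, each at its lowest located minimum, as the product side's energy less the reactant side's; in this class one molecule becomes another; the level is B3LYP-D3(BJ)/def2-SVP in the gas phase, for geometries and harmonic frequencies too. The correction of this step is +0.6 kcal/mol: its reaction energy is -22.2 kcal/mol in electronic energy and -21.6 kcal/mol with zero-point energy. Every vibration keeps some energy even at absolute zero, its zero-point energy, and the correction is the change of that energy; as many molecules leave as entered, and what changes is how stiff the vibrations are. Class aside, over 17,607 computed steps in which one molecule becomes another, none larger than 26 non-hydrogen atoms, the median of the corrections is 0.0 kcal/mol and four in five fall between -0.9 kcal/mol and +1.9 kcal/mol; for any such step of a class not counted here the rule by the count of molecules lets the electronic reaction energy stand as the estimate; margin 1.9 kcal/mol. Taken by itself, this class has 70 counted steps with a median correction of +1.1 kcal/mol, and +0.6 kcal/mol to +1.3 kcal/mol holds four in five; this step's own correction lies at the lower end of that range. Knowing the class sharpens the estimate: add 1.1 kcal/mol to the electronic reaction energy of a further step to reach the one with zero-point energy, margin 0.5 kcal/mol, and at least four in five of the counted corrections lie that near the median; it is the correction's spread that the margin measures: how accurate the reaction energy is at this level is another matter. On this step the rule by the count of molecules adds nothing: -22.2 kcal/mol against -21.6 kcal/mol computed, 0.6 kcal/mol apart, inside the count's margin of 1.9 kcal/mol. The class's rule on this step: -22.2 kcal/mol plus 1.1 kcal/mol gives -21.1 kcal/mol, which lies 0.5 kcal/mol from the computed -21.6 kcal/mol, inside the class's margin of 0.5 kcal/mol; on this step the class's rule is the closer of the two. Oxidised sulfur needs a larger basis than def2-SVP. This step's electronic reaction energy is better taken from ωB97M-V/def2-TZVP, which on the same geometries gives -14.6 kcal/mol.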